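`COC(=O)CS(=O)(=O)[N:8]=[S@@:6](C)[CH2:2][CH3:3]`

H3-N8, H3-C3 and C2-S6 are the bonds to be made and broken in the reaction `COC(=O)CS(=O)(=O)[N:8]=[S@@:6](C)[CH2:2][CH3:3]>>[CH2:3]=[CH2:2].COC(=O)CS(=O)(=O)[NH:8][S:6]C`.

The step drawn here, read from left to right, is a syn elimination of a sulfilimine over five centres, the nitrogen taking the beta hydrogen, giving an alkene and a sulfenamide.

The reactant, `[CH3:3][CH2:2][S@:6](C)=[N:8]S(=O)(=O)CC(=O)OC`, is a sulfilimine whose sulfur, S6, is drawn with a defined configuration and is joined to N8 by a double bond. S6 also carries a methyl group and an ethyl group; the methylene carbon of the ethyl group is C2, the atom bonded to S6, and its methyl carbon is C3, with H3 among its three hydrogens. N8 carries a sulfonyl group, whose sulfur bears a methylene group joined to the carbonyl carbon of a methyl ester. The chain H3, C3, C2, S6, N8 has the former H3 and N8 as its two ends. No formal charge is drawn on either side.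

Two molecules stand on the product side. One, `[CH2:3]=[CH2:2]`, is ethene: H3-C3 is lost, C3 has two hydrogens left, and C3-C2 rises to a double bond. The other, `COC(=O)CS(=O)(=O)[NH:8][S:6]C`, is the sulfenamide, in which H3-N8 is the new bond. The nitrogen-sulfur link, drawn double in the reactant, is drawn single here. C2-S6 is lost, and S6 is two-coordinate in this drawing, with no configuration marked.

A single level serves throughout, B3LYP-D3(BJ)/def2-SVP in the gas phase, for geometries and harmonic frequencies too; in this class one molecule becomes two; for both reaction energies the reactant side's energy is taken off the product side's: a difference between the separate, relaxed molecules of the two sides. For this step the calculation gives a reaction energy of 2.9 kcal/mol in electronic energy and of 0.0 kcal/mol with zero-point energy: its correction is -2.9 kcal/mol. Zero-point energy is what vibrations hold even at absolute zero; where one molecule splits, some of its vibrations turn into translation and rotation of the two parts, which takes from the product side's zero-point energy. Whatever the class, over 8,144 computed steps in which one molecule becomes two, the largest with 24 non-hydrogen atoms, the correction has a median of -3.8 kcal/mol, and four in five lie between -5.0 kcal/mol and -2.4 kcal/mol; a step of an unknown class can go by this: take 3.8 kcal/mol off its electronic reaction energy, give or take 1.4 kcal/mol. -2.9 kcal/mol is the median correction of 39 counted steps of this one class; four in five of them lie from -3.1 kcal/mol to -2.3 kcal/mol; this step's own correction lies inside that range. Knowing the class sharpens the estimate: take 2.9 kcal/mol off the electronic reaction energy of a further step to reach the one with zero-point energy, margin 0.6 kcal/mol, as far as that range reaches from the median; the two margins come from how far the corrections scatter; the error of the level itself is in neither. On this step the coarser rule gives -0.9 kcal/mol against 0.0 kcal/mol computed: 0.9 kcal/mol apart, inside the coarser rule's margin of 1.4 kcal/mol. The class's rule on this step: 2.9 kcal/mol less 2.9 kcal/mol gives 0.0 kcal/mol, which is the computed value to the tenth; on this step the class's rule is the closer of the two.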